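Let us start with the step on the board: `C[N:6](N)[C@@H:5](C)[C:7](=O)[OH:8]>>C[N:6](N)[C:7](=O)[C@@H:5](C)[OH:8]`. The forecaster pictured a double shift across the carbon-carbon bond. N6 would walk from C5 onto C7, and O8 would make the reverse trip from C7 to C5.

We can read the changes straight off the drawing: N6-C7 and C5-O8 form, while C7-O8 and C5-N6 break. C5 carries a methyl group and a hydrogen in both structures, N6 carries a methyl group and an amino group, and C7 keeps its carbonyl oxygen.

The forecaster reasoned that both migrating atoms would have to bridge the carbon-carbon bond at the saddle point. It argued that each would sit roughly midway between its old partner and its new one. It expected an exchange of this kind to be costly because both ends would pass through three-center bonding at once. It thought that the carbonyl pi system at C7 would be disrupted, and it reasoned that the bonding at C5 would be distorted as well. It judged the hydroxyl oxygen a poor migrating group, and it expected no help for the departure of O8 beyond the incoming N6. At the saddle point it expected the breaking C5-N6 bond to be a little shorter than the forming N6-C7 bond. The forecaster concluded that the transition state would be central.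

Now we turn to the calculation. How high is the climb? Unless something else is named, an energy here is an electronic energy at ωB97M-V/def2-TZVP on geometries from B3LYP-D3(BJ)/def2-SVP in the gas phase, and a barrier is counted from the minimum at the reactant end of the path. Between the two ends of the step we have a reaction energy in electronic energy between the minima at the two ends of the path at ωB97M-V/def2-TZVP//B3LYP-D3(BJ)/def2-SVP in the gas phase that comes to 1.9 kcal/mol. For the climb itself, the barrier in electronic energy above the minimum at the reactant end of the path in the gas phase, always with the saddle point and the minima on both sides as optimised at B3LYP-D3(BJ)/def2-SVP, comes to 84.3 kcal/mol at B3LYP-D3(BJ)/def2-SVP, 90.3 kcal/mol at M06-2X/def2-TZVP and 87.5 kcal/mol at ωB97M-V/def2-TZVP. The blind forecast of 58.0 kcal/mol for the barrier in electronic energy above the minimum at the reactant end of the path at ωB97M-V/def2-TZVP//B3LYP-D3(BJ)/def2-SVP in the gas phase came out 29.5 kcal/mol too low.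

Next comes the geometry of the saddle point. In the calculation the reacting atoms C5, N6, C7 and O8 form a ring of four atoms there. Let us take the new bond to C7 on its own. The path ends with an N6-C7 distance of 1.37 Å at the product end of the path, and the saddle point has an N6-C7 distance of 1.48 Å at the transition state. The forecast of 2.05 Å for N6-C7 came out 0.57 Å too long.

Now the old bond from C5. The path opens with a C5-N6 distance of 1.48 Å at the reactant end of the path, and the saddle point has a C5-N6 distance of 2.33 Å at the transition state. The forecast of 1.95 Å for C5-N6 came out 0.38 Å too short.

What about the two bonds to O8? The optimised structure has a C7-O8 distance of 1.59 Å, and the path opens with a C7-O8 distance of 1.36 Å at the reactant end of the path. For the new partner of O8, the saddle point has a C5-O8 distance of 2.17 Å at the transition state, and the path ends with a C5-O8 distance of 1.43 Å at the product end of the path. So at the saddle point O8, like N6, sits closer to C7 than the roughly midway position that the forecaster expected.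

How far has each bond come? Bond orders are Wiberg bond orders in the IAO basis and charges are IAO charges, at B3LYP-D3(BJ)/def2-SVP. Among the forming bonds, the bond order of N6-C7 at the transition state, 0.88, is larger than that of C5-O8, 0.28. Among the breaking bonds, the bond order of C7-O8 at the transition state, 0.61, is larger than that of C5-N6, 0.24. N6-C7 stands at 71% of its change in bond order at the transition state, and C5-O8 stands at 28% of its change in bond order. C7-O8 stands at 45% of its change in bond order, and C5-N6 stands at 76% of its change in bond order.

We can also set two charges beside their starting values. Here we have -0.47 e on O8 at the reactant end of the path and -0.60 e on O8 at the transition state. On the other end of the new bond we have -0.05 e on C5 at the reactant end of the path and 0.09 e on C5 at the transition state.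

The path has a single stage, and along the path C5-N6 changes before C7-O8. On average the four forming and breaking bonds stand at 55% of their change in bond order at the transition state. As to where the saddle sits on the path, the blind forecast that the transition state would be central holds: the saddle point is central.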